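`c1cc(C2CCCC2)[c:8]([N:7]=[N+:3]=[N-:1])[n:6]c1`

Begin with what the drawing settles. An azide group sits on C8 of a pyridine ring, C8 is bonded to the ring nitrogen N6, and the carbon on the other side of C8 carries a cyclopentyl group. The step as drawn is `c1cc(C2CCCC2)[c:8]([N:7]=[N+:3]=[N-:1])[n:6]c1>>c1cc(C2CCCC2)[c:8]2[n:7][n:3][n:1][n:6]2c1`. The step drawn here, read from left to right, is an azide-tetrazole ring closure. What has to happen? N6-N1 forms, and no bond is drawn as breaking. The product has a five-membered ring fused to the six-membered ring.

What should the closure cost? The forecaster reasoned that the azide chain would lean away from the cyclopentyl group toward N6 and would spare a conformational penalty. It reasoned that the alkyl group would raise the energy of the lone pair on N6 and would help its attack on N1. The forecaster expected a price as well: the pyridine ring would give up ring character at N6, and the azide chain would have to bend. The forecaster judged that these effects together would set the barrier. And which side should lie lower? The forecaster expected the ring-closed side to lie below the open azide, since the new ring should gain stabilisation and the reactive azide should be consumed.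

Before any energy can mean anything, its terms have to be fixed. The level is ωB97M-V/def2-TZVP//B3LYP-D3(BJ)/def2-SVP in the gas phase and the energies are given in electronic energy, unless something else is named; a barrier is counted from the reactant at its lowest located minimum.

How high, then, is the saddle point? The calculation arrives at a barrier of 19.2 kcal/mol in electronic energy above the reactant at its lowest located minimum at ωB97M-V/def2-TZVP//B3LYP-D3(BJ)/def2-SVP in the gas phase. The blind forecast of 23.0 kcal/mol for the barrier in electronic energy above the reactant at its lowest located minimum at ωB97M-V/def2-TZVP//B3LYP-D3(BJ)/def2-SVP in the gas phase was 3.8 kcal/mol too high.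

A sceptic next asks where the count starts. The minimum at the reactant end of the path is a starting point of its own, and from it the calculation has a barrier of 19.1 kcal/mol in electronic energy above the minimum at the reactant end of the path at ωB97M-V/def2-TZVP//B3LYP-D3(BJ)/def2-SVP in the gas phase.

How much rests on the method? Keeping the structures of the saddle point and of the minima on both sides as B3LYP-D3(BJ)/def2-SVP gave them, the barrier in electronic energy above the reactant at its lowest located minimum in the gas phase is 19.5 kcal/mol at B3LYP-D3(BJ)/def2-SVP, 16.9 kcal/mol at B3LYP/6-31G(d), 21.7 kcal/mol at M06-2X/6-311+G(d,p), 20.8 kcal/mol at ωB97X-D/def2-SVP and 19.2 kcal/mol at ωB97M-V/def2-TZVP. Taking the levels in turn, set against B3LYP-D3(BJ)/def2-SVP, B3LYP/6-31G(d)//B3LYP-D3(BJ)/def2-SVP lowers the barrier, counted from the reactant at its lowest located minimum, by 2.6 kcal/mol, both in electronic energy in the gas phase. Next, set against B3LYP-D3(BJ)/def2-SVP, M06-2X/6-311+G(d,p)//B3LYP-D3(BJ)/def2-SVP raises the barrier, counted from the reactant at its lowest located minimum, by 2.2 kcal/mol, both in electronic energy in the gas phase. Last of the three, set against B3LYP-D3(BJ)/def2-SVP, ωB97X-D/def2-SVP//B3LYP-D3(BJ)/def2-SVP raises the barrier, counted from the reactant at its lowest located minimum, by 1.3 kcal/mol, both in electronic energy in the gas phase.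

What does a surrounding medium do to the barrier? Going from the gas phase to a conductor-like polarizable continuum model of toluene at B3LYP-D3(BJ)/def2-SVP, in electronic energy, moves the barrier, counted from the reactant at its lowest located minimum, by 0.6 kcal/mol, which counts as about the same. Going from the gas phase to the SMD (solvation model based on density) continuum model of toluene at B3LYP-D3(BJ)/def2-SVP, in electronic energy, lowers the barrier, counted from the reactant at its lowest located minimum, by 1.1 kcal/mol. Two further cases remain. Going from the gas phase to a conductor-like polarizable continuum model of acetonitrile at B3LYP-D3(BJ)/def2-SVP, in electronic energy, lowers the barrier, counted from the reactant at its lowest located minimum, by 1.2 kcal/mol. Finally, going from the gas phase to the SMD (solvation model based on density) continuum model of acetonitrile at B3LYP-D3(BJ)/def2-SVP, in electronic energy, lowers the barrier, counted from the reactant at its lowest located minimum, by 1.8 kcal/mol.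

Where does the step lead? The step ends with a reaction energy in electronic energy between the minima at the two ends of the path at ωB97M-V/def2-TZVP//B3LYP-D3(BJ)/def2-SVP in the gas phase that comes to -6.7 kcal/mol. The same two ends show a reaction energy in electronic energy between the minima at the two ends of the path at B3LYP-D3(BJ)/def2-SVP in the gas phase that comes to -0.8 kcal/mol. The step also has a reaction energy in electronic energy between the separate, relaxed molecules of the two sides at ωB97M-V/def2-TZVP//B3LYP-D3(BJ)/def2-SVP in the gas phase that comes to -7.3 kcal/mol. The blind forecast of -8.0 kcal/mol for the reaction energy in electronic energy between the separate, relaxed molecules of the two sides at ωB97M-V/def2-TZVP//B3LYP-D3(BJ)/def2-SVP in the gas phase was 0.7 kcal/mol too low, which counts as a hit.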